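`C=[C:1](N)[N:7](C)[N:4](C)[NH2:3]>>[H]/[N:3]=[N+:4](/C)[N-:7]C.C=[CH:1]N` As drawn, the starting molecule is a chain of three nitrogens: a free amino end, two methylated nitrogens, and an aminovinyl group on the far one. Three bonds are at stake: C1-H3 forms, N7-C1 breaks and N3-H3 breaks. The aminovinyl group leaves as an enamine carrying the hydrogen, and the three nitrogens stay joined in one fragment.

The reacting atoms form a ring of five atoms at the transition state, and the product end of the path is one complex in which the product molecules lie side by side.

Atom by atom, the IAO charge, at B3LYP-D3(BJ)/def2-SVP, in e at the reactant end of the path, then at the transition state, then at the product end: N7 -0.17, -0.21, -0.31; C1 0.20, 0.04, -0.02; H3 0.21, 0.14, 0.14; N3 -0.44, -0.44, -0.48; N4 -0.07, 0.10, 0.29.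

C1 is the vinyl carbon that carries the amino group and, at the start, the nitrogen chain; among the named atoms C1 has become more negative by 0.16 e on the way to the transition state, more than any other. N4 is the middle nitrogen of the chain, methylated, with a nitrogen on either side, and it is drawn with a formal positive charge in the product; on the way to the transition state N4 has become more positive by 0.17 e: the largest such shift among the named atoms. Of the whole shift in charge on the named atoms about half lies before the transition state.

Again reactant end, transition state, product end of the path: the Wiberg orders (IAO basis, at B3LYP-D3(BJ)/def2-SVP) of the bonds that change: C1-H3 0.00, 0.50, 0.93; N7-C1 1.03, 0.49, 0.00; N3-H3 0.90, 0.43, 0.00; N7-N4 0.96, 1.22, 1.45; N4-N3 1.04, 1.19, 1.43.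

Over the bonds that form or break (C1-H3, N7-C1 and N3-H3), and not over those that only change their order, the synchronicity at the transition state comes to 0.99; at 1 all of them would have gone through the same share of their change in bond order.

At C1 one single bond to nitrogen is exchanged for one single bond to hydrogen in the drawing, while N4 keeps both of its nitrogen neighbours throughout. Reactant end of the path, transition state, product end: in that order, the sum of the Wiberg orders of the changing bonds that end at one atom: C1 (C1-H3 and N7-C1): 1.03, 0.99, 0.93, the transition state's neither the lowest nor the highest of the three by as much as 0.10; N4 (N7-N4 and N4-N3): 2.00, 2.41, 2.88, the transition state's neither the lowest nor the highest of the three by as much as 0.10.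

For this hydrogen transfer from the amino end to the vinyl carbon, the calculation gives a barrier of 65.4 kcal/mol in electronic energy above the minimum at the reactant end of the path at ωB97M-V/def2-TZVP//B3LYP-D3(BJ)/def2-SVP in the gas phase.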